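A: On seeing `C[C:5]1(C)O[C:4]1(O)[O:8][C:3]#N` beside `C[C:5](C)(O[C:4](O)=[O:8])[C:3]#N`, the forecaster thought of the four reacting atoms closing a small ring at the transition state. It reasoned that such a ring should cost energy, and it expected the opening of the three-membered ring and the new carbonyl group to pay some of that back.

B: Let me read the structures myself. In the reactant C5 carries two methyl groups and sits in a three-membered ring with an oxygen and C4. C4 also bears a hydroxyl group and O8, and O8 holds the cyano carbon C3. Which bonds change?

A: C5-C4 breaks, C3-O8 breaks, and C5-C3 forms. In the product the cyano group stands on C5, and C4 has a double bond to O8.

B: What did the forecaster make of the substituents?

A: The forecaster reasoned that the two methyl groups and the ring oxygen would stabilise positive charge growing on C5. It thought that C4 would accept negative charge readily and push toward the carbonyl group. The forecaster judged the cyano group a poor partner to leave oxygen, so it expected the ring bond to be stretched markedly and the new carbon-carbon contact to be only partly made. Weighing ring opening against bond making, the forecaster concluded that the transition state would be central. For the barrier, the forecaster argued that the four-membered arrangement and the charge separation should be set against the driving force.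

B: Then the geometry. What does the saddle point look like?

A: The calculation gives lengths of 1.94 Å for C5-C4 and 1.37 Å for C3-O8 and 2.11 Å for C5-C3 at the transition state.

B: And how much bonding is left at those distances?

A: A definition before that: by bond order is meant the Wiberg bond order in the IAO basis, by charge the IAO charge, at B3LYP-D3(BJ)/def2-SVP on the data set's geometries. The calculation gives a bond order of 0.32 for C5-C4 at the transition state and a bond order of 0.31 for C5-C3. For the bond to the cyano carbon: the bond order of C5-C4 at the transition state, 0.32, is smaller than that of C3-O8, 0.93.

B: How far has each bond come, counted against its whole change?

A: For the ring bond, C5-C4 stands at 66% of its change in bond order at the transition state, and for the cyanate bond, C3-O8 stands at 19% of its change in bond order. For the new bond, C5-C3 stands at 31% of its change in bond order. Over all three: the three forming and breaking bonds have made 39% of their change in bond order on average.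

B: The forecaster spoke of charge separation. Where do the charges sit?

A: The calculation finds C5 with a charge of 0.04 e and C4 with a charge of 0.66 e. The forecaster's guess of positive charge on C5 and negative charge on C4 does not hold: C4 is by far the more positive of the two. The other two reacting atoms are C3 with a charge of 0.23 e and O8 with a charge of -0.31 e.

B: Now the energies. What is the convention?

A: A word on that: unless something else is named, an energy here is an electronic energy at B3LYP-D3/TZVP in the gas phase, and a barrier is counted from the reactant as the data set optimised it on its own. The energies are the RGD1 data set's own, at B3LYP-D3/TZVP; the set assigned the saddle point to this reaction with a trained classifier and reports no path followed from it at a DFT level; bond orders and charges are ours, at B3LYP-D3(BJ)/def2-SVP on the data set's geometries. The data set lists this step in the opposite direction: the side told here as the reactant is the one that it lists as the product, and the barrier told here is counted from the data set's own energies of the saddle point and of that side.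

B: How high is the saddle point?

A: The calculation gives a barrier of 63.9 kcal/mol in electronic energy at B3LYP-D3/TZVP in the gas phase (above the reactant as the data set optimised it on its own).

B: And the two sides against each other?

A: The calculation gives a -49.6 kcal/mol reaction energy in electronic energy at B3LYP-D3/TZVP in the gas phase (between the molecules of the two sides, each as the data set optimised it on its own). For the way back it gives a 113.5 kcal/mol reverse barrier in electronic energy at B3LYP-D3/TZVP in the gas phase (above the product as the data set optimised it on its own).

B: Take the verdicts one at a time. The ring bond?

A: On its length: the blind forecast of 2.05 Å for C5-C4 at the transition state is 0.11 Å longer than the calculated value and counts as a hit.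

B: The new bond?

A: On its length: the forecast of 2.20 Å for C5-C3 is 0.09 Å longer than the calculated value and counts as a hit.

B: The position of the saddle point?

A: On that: the blind forecast that the transition state would be central does not hold: the saddle point is early.

B: And the barrier?

A: On the barrier: the blind forecast of 41.0 kcal/mol for the barrier in electronic energy at B3LYP-D3/TZVP in the gas phase (above the reactant as the data set optimised it on its own) lies 22.9 kcal/mol under the calculated value.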